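`C[CH2:1][C:3](C)(C)[C:5]1(N)[O:6][CH2:9]1>>C[CH2:1][C:5](N)=[C:3](C)C.[O:6]=[CH2:9]`

As drawn, the starting molecule is an epoxide whose ring carbon bearing the amino group is joined to a quaternary carbon with two methyl groups and an ethyl group. The products are an enamine and formaldehyde. C5-C1 forms, while C3-C1, C5-C9 and C5-O6 break. In the calculation, at the product end of the path the product molecules lie side by side in one complex.

In the order reactant end of the path, transition state, product end, the bonds that change have these Wiberg orders (IAO basis, at B3LYP-D3(BJ)/def2-SVP): C5-C1 0.00, 0.58, 1.01; C3-C1 0.98, 0.39, 0.00; C5-C9 0.98, 0.87, 0.02; C5-O6 0.86, 0.16, 0.01; C5-C3 0.95, 1.16, 1.66; C9-O6 0.95, 1.22, 1.90.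

C5-O6 and C5-C9 are the two epoxide ring bonds that end at the amino-bearing carbon, and among the bonds that form or break the one furthest along at the transition state is C5-O6, which breaks, at 83% of its change in bond order; the one least far along is C5-C9, which breaks, at 12%. Over the bonds that form or break (C5-C1, C3-C1, C5-C9 and C5-O6), and not over those that only change their order, the synchronicity at the transition state comes to 0.74; at 1 all of them would have gone through the same share of their change in bond order. C5-C1 is the new link from the methylene of the ethyl group to the former ring carbon. C5-C1 makes up 50% of the stretching of the four forming and breaking bonds in the transition state's imaginary mode (488i cm-1): the largest share.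

Again reactant end, transition state, product end of the path: the labelled atoms' IAO charges, at B3LYP-D3(BJ)/def2-SVP, in e: C1 -0.22, -0.20, -0.24; C3 0.04, 0.21, -0.07; C5 0.29, 0.15, 0.11; C9 -0.07, 0.04, 0.14; O6 -0.45, -0.72, -0.39.

O6 is the ring oxygen that ends up as the carbonyl oxygen of formaldehyde, and C3 is the quaternary carbon that gives up its ethyl group and becomes the dimethyl end of the alkene. The computed charges show that at the transition state O6 is more negative than at the reactant end of the path, by 0.27 e, and than at the product end, by 0.33 e; at the transition state C3 is more positive than at the reactant end of the path, by 0.17 e, and than at the product end, by 0.28 e. Reactant end of the path, transition state, product end: in that order, the sum of the Wiberg orders of the changing bonds that end at one atom: O6 (C5-O6 and C9-O6): 1.81, 1.38, 1.91, the transition state's the lowest of the three; C3 (C3-C1 and C5-C3): 1.93, 1.55, 1.66, the transition state's the lowest of the three. Of every 100 labelled atoms, in the steps computed for this set as this one was, that have two or more changing bonds and are more negative at the transition state than at either end of the path, the sum of these bonds' orders is lowest at the transition state, by 0.10 or more against both ends, in 95, neither lowest nor highest by that much in 5, and highest in 0; O6 is one of the 95 with the lowest sum at the transition state.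

For the ethyl migration and the release of formaldehyde in the same step, the calculation finds a 76.8 kcal/mol barrier in electronic energy above the minimum at the reactant end of the path at ωB97M-V/def2-TZVP//B3LYP-D3(BJ)/def2-SVP in the gas phase.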